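`CS(=O)(=O)[N:5]=[N+:3]=[N-:4].CC/[CH:1]=[CH:8]\C`

We begin with the ring of five reacting atoms at the saddle point of this step: N5, N3, N4, C8 and C1, all labelled in `CS(=O)(=O)[N:5]=[N+:3]=[N-:4].CC/[CH:1]=[CH:8]\C>>CC[C@H:1]1[N:5](S(C)(=O)=O)[N:3]=[N:4][C@H:8]1C`. Let us walk round the drawing on the board. On the left stands the azide chain, with N5 carrying the sulfonyl group, N3 in the middle with its formal positive charge, and N4 at the end with its formal negative charge. Beside it stands the alkene, with C1 bearing the ethyl group and C8 bearing the methyl group. Reading across to the product, N5-C1 forms and N4-C8 forms: those are the two new bonds. N5-N3 drops to a single bond, and C1-C8 drops to a single bond. The drawn product is a ring of five atoms with the sulfonyl group on N5.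

As drawn, from left to right, this step is a 1,3-dipolar cycloaddition of an azide to an alkene.

We hold the structures fixed from here on. The saddle point and the minima on both sides are optimised at B3LYP-D3(BJ)/def2-SVP in the gas phase, and every other level we take up is a single point on those geometries. How high is the barrier at that level? What reaction energy goes with it? And how far do these numbers differ once we change the functional or the basis set on the same structures?

Unless something else is named, an energy here is an electronic energy at B3LYP-D3(BJ)/def2-SVP in the gas phase and a barrier is counted from the separated molecules. Our starting entry on the board is an 11.0 kcal/mol barrier in electronic energy above the separated molecules at B3LYP-D3(BJ)/def2-SVP in the gas phase. Across the whole step we have a -29.8 kcal/mol reaction energy in electronic energy between the separate, relaxed molecules of the two sides at B3LYP-D3(BJ)/def2-SVP in the gas phase.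

We start with the functional we already have and keep the basis set, and here the calculation gives a 19.3 kcal/mol barrier in electronic energy above the separated molecules at B3LYP/def2-SVP//B3LYP-D3(BJ)/def2-SVP in the gas phase. The step as a whole comes to a -20.3 kcal/mol reaction energy in electronic energy between the separate, relaxed molecules of the two sides at B3LYP/def2-SVP//B3LYP-D3(BJ)/def2-SVP in the gas phase. At B3LYP-D3(BJ)/def2-SVP, in electronic energy, the D3(BJ) dispersion term lowers the barrier, counted from the separated molecules, by 8.3 kcal/mol.

Now we change the functional and stay with the same basis set, and this single point yields an 11.3 kcal/mol barrier in electronic energy above the separated molecules at PBE0-D3(BJ)/def2-SVP//B3LYP-D3(BJ)/def2-SVP in the gas phase. For the whole step it yields a -36.9 kcal/mol reaction energy in electronic energy between the separate, relaxed molecules of the two sides at PBE0-D3(BJ)/def2-SVP//B3LYP-D3(BJ)/def2-SVP in the gas phase. From B3LYP-D3(BJ)/def2-SVP to PBE0-D3(BJ)/def2-SVP//B3LYP-D3(BJ)/def2-SVP the barrier, counted from the separated molecules, moves by 0.3 kcal/mol: the two values count as about the same; both barriers are in electronic energy in the gas phase.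

What happens when the basis set changes and the functional stays? On the board goes a 15.1 kcal/mol barrier in electronic energy above the separated molecules at PBE0-D3(BJ)/def2-TZVP//B3LYP-D3(BJ)/def2-SVP in the gas phase. Next to it goes a -29.5 kcal/mol reaction energy in electronic energy between the separate, relaxed molecules of the two sides at PBE0-D3(BJ)/def2-TZVP//B3LYP-D3(BJ)/def2-SVP in the gas phase. From B3LYP-D3(BJ)/def2-SVP to PBE0-D3(BJ)/def2-TZVP//B3LYP-D3(BJ)/def2-SVP the barrier, counted from the separated molecules, rises by 4.1 kcal/mol; both barriers are in electronic energy in the gas phase.

A last functional remains, with that same basis set, and its single point brings an 18.2 kcal/mol barrier in electronic energy above the separated molecules at ωB97M-V/def2-TZVP//B3LYP-D3(BJ)/def2-SVP in the gas phase. The step as a whole stands at a -30.8 kcal/mol reaction energy in electronic energy between the separate, relaxed molecules of the two sides at ωB97M-V/def2-TZVP//B3LYP-D3(BJ)/def2-SVP in the gas phase. From B3LYP-D3(BJ)/def2-SVP to ωB97M-V/def2-TZVP//B3LYP-D3(BJ)/def2-SVP the barrier, counted from the separated molecules, rises by 7.2 kcal/mol; both barriers are in electronic energy in the gas phase.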